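Let us put the step on the board: `[CH2:4]=[CH:5]COc1[c:3]c(OC)ccc1[C@@]1(C(=O)NC(=O)N1)C>>O(C)c1ccc([C@]2(C)C(NC(=O)N2)=O)c2OC[CH:5][CH2:4][c:3]21`. C3 is a ring carbon that carries the unpaired electron and bears no hydrogen. One neighbour of C3 bears the methoxy group, and the other bears the oxygen that links the ring to the allyl group. In that group, C5 is the inner carbon of the double bond, with one hydrogen and the methylene attached to oxygen. C4 is the terminal methylene, with two hydrogens and nothing else on it. Next to the oxygen-bearing ring carbon stands the carbon that holds the second ring, with its methyl group and two carbonyl groups.

As drawn, the step is a six-membered ring closure by an aryl radical onto an allyl group.

What has to change? C4-C3 forms. C4-C5 becomes single, and in the product the unpaired electron sits on C5. Which length does the new bond have at the transition state, and how does the double bond look there? How far do both lie from their lengths in the product?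

For the double bond, the computation shows a C4-C5 length of 1.32 Å at the reactant end of the path. The optimised structure then shows C4-C3 measuring 2.33 Å in the transition state, beside a C4-C5 distance of 1.34 Å in the transition structure. The closed ring carries C4-C3 at 1.51 Å at the product end, beside C4-C5 measuring 1.48 Å in the path's last minimum.

Now we ask how high the barrier is. The origin of both energies and geometries is a neural network potential, OrbMol v2. For the energies, barriers start from the minimum on the reactant side, in gas-phase electronic energy. The computation shows a barrier of 7.3 kcal/mol. How does the product compare with the reactant? For the whole step we compute a -40.8 kcal/mol reaction energy from one end of the path to the other. A single initial conformer underlies the barrier. The potential was trained to match ωB97M-V in def2-TZVPD.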